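`CC(C)[C:9]#[N+:6][O-:7].C[C:4](Br)=[CH2:3]`

An isopropyl group sits on C9, a bromine atom and a methyl group sit on C4, and next to C4 stands C3, a methylene end: `CC(C)[C:9]#[N+:6][O-:7].C[C:4](Br)=[CH2:3]>>CC(C)[C:9]1=[N:6][O:7][CH2:3][C@@:4]1(C)Br`. As drawn, from left to right, this step is a 1,3-dipolar cycloaddition of a nitrile oxide to an alkene. The left-hand molecule, `CC(C)[C:9]#[N+:6][O-:7]`, is the nitrile oxide, a chain of C9, N6 and O7 with a triple bond C9-N6, a formal positive charge on N6 and a formal negative charge on O7. The second molecule, `[CH2:3]=[C:4](C)Br`, is the alkene, whose double bond C4-C3 joins the carbon bearing bromine to the methylene end. The product side holds a single molecule, `CC(C)[C:9]1=[N:6][O:7][CH2:3][C@@:4]1(C)Br`, a five-membered ring made up of C9, N6, O7, C3 and C4. Two bonds are new in it: C9-C4 forms between the nitrile oxide carbon and the bromine-bearing carbon, and O7-C3 forms between the oxygen and the methylene end. No bond breaks as drawn. C4-C3 drops to a single bond, and C9-N6 is drawn as a double bond in the ring. The product carries no formal charges. Its atom C4 is drawn as a stereocentre of one defined configuration, with the bromine atom on this ring carbon.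
Each reaction energy is the difference between the separate, relaxed molecules of the two sides: what the product side has, less what the reactant side has; the class is one in which two molecules become one; energies, geometries and harmonic frequencies alike come from B3LYP-D3(BJ)/def2-SVP, gas phase. The electronic reaction energy of this step, -42.5 kcal/mol, becomes -38.5 kcal/mol with zero-point energy: the correction amounts to +4.0 kcal/mol. Every vibration keeps some energy even at absolute zero, its zero-point energy; two molecules end as one, so free motion has turned into further vibrations, and the product side holds more zero-point energy. Taking every class together, over 22,029 computed steps in which two molecules become one, none larger than 28 non-hydrogen atoms, the corrections have their median at +4.5 kcal/mol; +3.4 kcal/mol to +5.6 kcal/mol holds four in five; for a similar step of a class not counted here: add 4.5 kcal/mol to its electronic reaction energy; margin 1.1 kcal/mol. That margin comes from the classes counted, most of them cycloadditions, and holds less often outside them. Narrowed to this class (1,539 counted steps) the median correction is +3.8 kcal/mol and four in five fall between +3.0 kcal/mol and +4.6 kcal/mol; the step told here stands inside that range. Knowing the class sharpens the estimate: add 3.8 kcal/mol to the electronic reaction energy of a further step to reach the one with zero-point energy, margin 0.8 kcal/mol, as far as that range reaches from the median; both margins are on the correction between the two kinds of energy, neither on the level's own error. On this step the coarser rule gives -38.0 kcal/mol against -38.5 kcal/mol computed: 0.5 kcal/mol apart, inside the coarser rule's margin of 1.1 kcal/mol. With the class's median instead, -42.5 kcal/mol plus 3.8 kcal/mol makes -38.7 kcal/mol, 0.2 kcal/mol away from the computed -38.5 kcal/mol, inside the class's margin of 0.8 kcal/mol; of the two the class's rule lands nearer.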